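Notes to self on this one, written so I can follow it cold later. Two small molecules go in. In `[NH2+]=[C-:8][NH2:9]` the central atom C8 carries a formal negative charge and has two nitrogens on it: N9, an amino nitrogen with H9 as one of its two hydrogens, and a second nitrogen with a formal positive charge, double-bonded to C8. In `[H]/[N:7]=[CH:2]/[CH2:1][NH:5]C` C2 is the imine carbon, double-bonded to N7, and its neighbour C1 is a methylene carbon. C1 carries N5, a nitrogen with one methyl group and one hydrogen.

The whole change as drawn: `[NH2+]=[C-:8][NH2:9].[H]/[N:7]=[CH:2]/[CH2:1][NH:5]C>>[H]/[N:9]=[C:8](\N)[CH2:1][CH:2]([NH2:7])[NH:5]C`. Reading the right side atom by atom, C8 is now bonded to C1, N5 stands on C2 and the former H9 stands on N7. C2 carries N7, N5 and one hydrogen; C8 carries N9, the other nitrogen and C1. So C1-C8, C2-N5 and N7-H9 form, C1-N5 and N9-H9 break, C8-N9 rises to a double bond, and C2-N7 drops to a single bond, as does the bond from C8 to its other nitrogen. That is three bonds forming and two breaking in the one reaction step. C1 is the carbon where one bond is lost and another is made, and N5 goes from C1 over to the adjacent C2.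

For following the bonds: bond orders are Wiberg bond orders in the IAO basis and charges are IAO charges.

What is open: where along the path does the transition state lie, how high is it, and do the bonds change together or one after the other?

Now the path, read from the reactant end. Energies are given in electronic energy at B3LYP-D3(BJ)/def2-SVP in the gas phase, unless something else is named, and a barrier is counted from the complex of the two partners. How far is N5 from C2 and from C1, how far is C8 from C1, and where is H9 between N9 and N7? At 4% of the stretch of the path in which the bonds change the electronic energy at B3LYP-D3(BJ)/def2-SVP in the gas phase is 27.3 kcal/mol above the complex of the two partners, with C1-C8 at 2.67 Å (bond order 0.03), C2-N5 at 2.02 Å (0.20), N7-H9 at 1.82 Å (0.10), C1-N5 at 1.47 Å (0.93), N9-H9 at 1.03 Å (0.80).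

Where is the top of the climb? The transition state lies at 42% of the stretch of the path in which the bonds change, and judged by how far the bond changes have come, the transition state is early. How high is it? The climb comes out as a 54.0 kcal/mol barrier in electronic energy above the complex of the two partners at B3LYP-D3(BJ)/def2-SVP in the gas phase. Beside it stands a 57.6 kcal/mol barrier in electronic energy above the complex of the two partners at ωB97M-V/def2-TZVP//B3LYP-D3(BJ)/def2-SVP in the gas phase.

At the saddle point the same atoms are the ones to check: N5 between C1 and C2, C8 against C1, and H9 between N9 and N7. At 42% of the stretch of the path in which the bonds change the electronic energy at B3LYP-D3(BJ)/def2-SVP in the gas phase is 54.0 kcal/mol above the complex of the two partners, with C1-C8 at 2.26 Å (bond order 0.34), C2-N5 at 1.68 Å (0.60), N7-H9 at 1.65 Å (0.21), C1-N5 at 1.82 Å (0.52), N9-H9 at 1.08 Å (0.69). The point at 42% of that stretch is not the path's end: its energy stands 95.6 kcal/mol above the minimum at the product end of the path. The calculation gives a -41.6 kcal/mol reaction energy in electronic energy between the minima at the two ends of the path at B3LYP-D3(BJ)/def2-SVP in the gas phase.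

Do the bonds change in one sweep or one after the other? The path runs in one stage. For the new bond at C2, along the path C2-N5 changes before N7-H9, and along the path C2-N5 changes before N9-H9. For the lost bond at C1, along the path N7-H9 lags behind C1-N5, and along the path N9-H9 lags behind C1-N5. The two bonds of H9 come next: along the path N9-H9 and N7-H9 change together.

And how does the new bond at C8 stand at the saddle point against the bonds around N5? At the transition state, C1-C8 is less advanced than C2-N5, and at the transition state, C1-C8 is less advanced than C1-N5. What about H9 there? N9-H9 and N7-H9 are about equally far along at the transition state.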